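The forecaster saw the two structures, the bonds that change, the level of the calculation, the medium and the question asked. It saw no energy, no distance and no bond order. The reaction as drawn is `N#Cc1cccc([N:5]=[N+:3]=[N-:4])c1.COC[C:6]#[CH:2]>>COC[c:6]1[n:4][n:3][n:5](-c2cccc(C#N)c2)[cH:2]1`. The step drawn here, read from left to right, is a 1,3-dipolar cycloaddition of an azide to an alkyne. In this step, partner A is `N#Cc1cccc([N:5]=[N+:3]=[N-:4])c1`, which bears N3, N4 and N5, and partner B is `[CH:2]#[C:6]COC`, which bears C2 and C6.

On partner A the azide chain runs N5, N3, N4, with N5 joined to the benzene ring and N4 at the free end. The cyano group stands meta to the azide on that ring. On partner B the triple bond joins C2 to C6. C2 carries a hydrogen, and C6 carries the methoxymethyl group. Two bonds form, N5-C2 and N4-C6. The product is a ring of five atoms, with the aryl group on one nitrogen and the methoxymethyl group on a carbon.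

From these drawings the forecaster reasoned that the triple bond of partner B was only weakly polarized. It expected the cyano group to pull electron density out of the azide and to help the pairing by a small amount. It thought the methoxymethyl group would do little. The forecaster judged the height of the barrier from these points. The forecaster expected two forming bonds of comparable length at the transition state. It mistook N4 for the more nucleophilic end, which in an azide is the substituted nitrogen, here N5. It reasoned that C6 was the more substituted carbon and slightly poorer in electrons. N4-C6 should then be the shorter of the two, and N5-C2 should be the longer. Both distances should stay clear of final bond lengths, and the azide should be only partly bent. The forecaster concluded that the transition state would sit roughly midway along the path.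

Now to the calculation, and to the geometry of the saddle point. Start with the bond between the free end of the azide and the carbon that bears the methoxymethyl group. The optimised structure has an N4-C6 distance of 2.13 Å at the transition state. The forecast of 2.17 Å for N4-C6 is 0.04 Å longer than the calculated value and counts as a hit. The other forming bond joins the aryl-bearing nitrogen to the alkyne carbon that bears the hydrogen. In the computed structure it has an N5-C2 distance of 2.24 Å. The forecast of 2.30 Å for N5-C2 is 0.06 Å longer than the calculated value and counts as a hit. N4-C6 at the transition state, 2.13 Å, is shorter than N5-C2, 2.24 Å. The finished ring has an N4-C6 distance of 1.37 Å at the product end of the path and an N5-C2 distance of 1.37 Å.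

Distances are one gauge of a bond in the making, and bond orders are another. Here the bond orders are of Wiberg's kind, in the IAO basis and the charges are IAO charges, at B3LYP-D3(BJ)/def2-SVP. The two new bonds carry an N4-C6 bond order of 0.31 at the transition state and an N5-C2 bond order of 0.26. Within the two partners the calculation reports an N3-N4 bond order of 2.11 and a C2-C6 bond order of 2.53. Each forming bond can also be set against its own full change. N4-C6 stands at 23% of its change in bond order, and N5-C2 stands at 21% of its change in bond order. N4-C6 and N5-C2 are about equally far along at the transition state. Along the path the bonds change in one stage. The two forming bonds have made 22% of their change in bond order on average at the transition state. The blind forecast that the transition state would be central does not hold: the transition state is early.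

The next question is how much charge passes between the two molecules. Partner B has given up 0.06 e of charge at the transition state, and partner A has taken up 0.06 e of charge at the transition state. The frontier orbitals of the separate partners come next. Among them, the gap from the HOMO of partner B to the LUMO of partner A at B3LYP-D3(BJ)/def2-SVP, 5.3 eV, is smaller than the gap from the HOMO of partner A to the LUMO of partner B at B3LYP-D3(BJ)/def2-SVP, 7.5 eV. That pairing uses the HOMO of partner B at -7.4 eV at B3LYP-D3(BJ)/def2-SVP and the LUMO of partner A at -2.0 eV at B3LYP-D3(BJ)/def2-SVP.

Last come the energies. Unless the sentence names something else, read every energy as electronic energy at ωB97M-V/def2-TZVP on geometries from B3LYP-D3(BJ)/def2-SVP in the gas phase and every barrier as measured from the separated molecules. For the whole step the calculation gives a reaction energy of -73.0 kcal/mol between the separate, relaxed molecules of the two sides, in electronic energy at ωB97M-V/def2-TZVP//B3LYP-D3(BJ)/def2-SVP in the gas phase. On the way there the step has a barrier that comes to 18.5 kcal/mol above the separated molecules, in electronic energy at ωB97M-V/def2-TZVP//B3LYP-D3(BJ)/def2-SVP in the gas phase. The blind forecast of 23.0 kcal/mol for the barrier in electronic energy above the separated molecules at ωB97M-V/def2-TZVP//B3LYP-D3(BJ)/def2-SVP in the gas phase lies 4.5 kcal/mol over the calculated value.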